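Let us start with what the drawings give us. The first reaction is `C/[CH:8]=[CH:4]/[CH:5]=[CH2:7].Brc1ccc(C[CH:2]=[O:1])cc1>>C[C@H:8]1[CH:4]=[CH:5][CH2:7][O:1][C@H:2]1Cc1ccc(Br)cc1`, and the second is `C/[CH:8]=[CH:4]/[CH:5]=[CH2:7].CCOC[CH:2]=[O:1]>>CCOC[C@H:2]1[C@@H:8](C)[CH:4]=[CH:5][CH2:7][O:1]1`. The diene is shared by both: C8 carries a methyl group, and C7 is the bare methylene end. On the aldehyde side, C2 carries a hydrogen and a methylene group, and O1 carries nothing else. C8-C2 forms and C7-O1 forms, so a six-membered ring closes. In the drawn product, C4-C5 rises to a double bond, while C8-C4, C5-C7 and C2-O1 each drop to a single bond.

The group we vary stands on the methylene bonded to C2: the 4-bromophenyl group in one member, the ethoxy group in the other. That methylene is next to a reacting atom, and the varied group sits one bond beyond it.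

What should this change do? The forecaster reasoned that neither group would be conjugated to the carbonyl. It thought that both would act on C2 by induction to a like degree. From the structures one would expect the two members to part in the endo arrangement. The forecaster reasoned that a flat aryl ring would make many close carbon contacts with the diene and gain dispersion stabilization from them. A short ethoxy chain should offer much less surface. The forecaster concluded that the 4-bromophenyl member would have the lower barrier, and that the gap would come from these non-bonded contacts.

The setting, unless another is named: electronic energy, ωB97M-V/def2-TZVP//B3LYP-D3(BJ)/def2-SVP, the gas phase, with a barrier measured from the separated molecules. As to the ordering of the two members, the blind forecast that the 4-bromophenyl member would have the lower barrier holds: the barrier in electronic energy above the separated molecules at ωB97M-V/def2-TZVP//B3LYP-D3(BJ)/def2-SVP in the gas phase for the 4-bromophenyl member, 24.3 kcal/mol, is lower than that for the ethoxy member, 25.4 kcal/mol. For the size of the gap, the barrier in electronic energy above the separated molecules at ωB97M-V/def2-TZVP//B3LYP-D3(BJ)/def2-SVP in the gas phase of the ethoxy member lies 1.1 kcal/mol above that of the 4-bromophenyl member. The blind forecast of 1.5 kcal/mol for the gap by which the 4-bromophenyl member would lie below the other, both barriers taken in electronic energy above the separated molecules at ωB97M-V/def2-TZVP//B3LYP-D3(BJ)/def2-SVP in the gas phase, came out 0.4 kcal/mol too large, which counts as a hit.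

Now we go to the transition states and take the new bonds one at a time. We ask about C8-C2 at the carbon that carries the varied methylene, and then about C7-O1 at the oxygen. By bond order is meant the Wiberg bond order in the IAO basis, at B3LYP-D3(BJ)/def2-SVP. Looking at how far each bond has come in each member, and how evenly the two move, the two members are about the same in the mean share of their change in bond order that the two forming bonds have made, the share of its change in bond order that C8-C2 has made, the share of its change in bond order that C7-O1 has made and the synchronicity, all at the transition state. As for the place of the saddle point on the path, the transition state is central in both members.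

Where does the step end? Comparing the two products with their starting molecules, the reaction energy in electronic energy between the separate, relaxed molecules of the two sides at ωB97M-V/def2-TZVP//B3LYP-D3(BJ)/def2-SVP in the gas phase for the 4-bromophenyl member, -26.9 kcal/mol, and that for the ethoxy member, -26.4 kcal/mol, are about the same. We close on the barriers once more, where the barrier in electronic energy above the separated molecules at B3LYP-D3(BJ)/def2-SVP in the gas phase for the ethoxy member, 19.2 kcal/mol, is higher than that for the 4-bromophenyl member, 17.6 kcal/mol.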